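Which bonds change in the step `N#C[C:5]1=[C:7](C#N)[C@H:10]2[CH2:3][CH2:1][C@@H:2]1[CH:8]=[C:9]2c1ccccn1>>N#C[c:5]1[c:7](C#N)[cH:10][c:9](-c2ccccn2)[cH:8][cH:2]1.[CH2:3]=[CH2:1]`, and how does this step stand within its class?

C10-C3 and C2-C1 are the two bonds that break. As drawn, from left to right, this step is a retro-Diels-Alder loss of an alkene from a bicyclooctadiene to an arene.

The reactant `N#C[C:7]1=[C:5](C#N)[C@H:2]2[CH:8]=[C:9](c3ccccn3)[C@@H:10]1[CH2:3][CH2:1]2` is built on two bridgehead carbons, C10 and C2, each bearing one hydrogen. C10 is bonded to C3, C7 and C9, and C2 is bonded to C1, C5 and C8. Three bridges join the bridgeheads. One is the saturated pair C3 and C1, two methylene carbons bonded to each other. Another is C7 and C5, joined by a double bond, with a cyano group on each. The remaining bridge is C9 and C8, also joined by a double bond; C8 carries a hydrogen, and C9 carries a pyridine ring through the ring carbon next to the pyridine nitrogen.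

The product side holds two molecules. One is `N#C[c:5]1[cH:2][cH:8][c:9](-c2ccccn2)[cH:10][c:7]1C#N`, a benzene ring made of C5, C7, C10, C9, C8 and C2, with cyano groups on the neighbours C5 and C7 and the pyridine ring on C9. The other is ethene, `[CH2:3]=[CH2:1]`, made of C3 and C1.

The product side holds no bond between atoms that are unbonded in the reactant. C1-C3 rises to a double bond in ethene. C10-C7, C10-C9, C5-C2 and C2-C8, single in the reactant, each gain double-bond character in the benzene ring. C7-C5 and C8-C9, double in the reactant, become ring bonds of that benzene ring.

Only the level of the energy changes: the geometries are those of B3LYP-D3(BJ)/def2-SVP; electronic energies in the gas phase are used throughout; each reaction energy is taken between the separate, relaxed molecules of the two sides. The reaction energy of this step is 5.1 kcal/mol at B3LYP-D3(BJ)/def2-SVP, 7.8 kcal/mol at ωB97M-V/def2-TZVP; that is a shift of +2.7 kcal/mol. Within the class, over 149 counted steps, the median shift is +3.6 kcal/mol, with eight of ten between +2.4 kcal/mol and +5.3 kcal/mol; among those counted, this step lies inside that span. On a further step of the class, add 3.6 kcal/mol to its reaction energy at B3LYP-D3(BJ)/def2-SVP to estimate the one at ωB97M-V/def2-TZVP, allowing 1.7 kcal/mol, as far as that span reaches from the median; the margin tells how well the one level can stand in for the other in this class, not how accurate either is. Worked on this step, 5.1 kcal/mol plus 3.6 kcal/mol makes 8.7 kcal/mol, against 7.8 kcal/mol at ωB97M-V/def2-TZVP, 0.9 kcal/mol away, inside the margin.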